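How high is the barrier when this cobalt hydride hands its hydrogen to the alkene? Let us read the drawing first and list what sits on the metal. `[CoH:5]<-1(<-[C-]#[O+])(<-[CH2:1]=[CH:4]1CN1C(/C(=C/c2ccccn2)N=C1SC)=O)(<-[P:6](C)(c1ccccc1)C)<-[C-:2]#[O+]>>[Co:5](<-[P:6](C)(c1ccccc1)C)(<-[C-]#[O+])(<-[C-:2]#[O+])[C@H:4](CN1C(SC)=N/C(=C\c2ncccc2)C1=O)[CH3:1]`. An arrow shows a ligand atom that lends electrons to the metal, and arrows from neighbouring carbons stand for one side-on hold. The step is an insertion of an alkene into a cobalt-hydrogen bond that gives the branched alkyl. The ligands on Co5 at the start include dimethylphenylphosphine and two carbon monoxide ligands, and the remaining ligands are H5 and the alkene, held side-on through C1 and C4. The phosphine reaches Co5 through P6, and C2 is the carbon of one carbon monoxide. C1 is the terminal carbon of the alkene, and C4 carries a methylene link to the nitrogen of an imidazolone ring, which also holds a methylthio group, a ring carbonyl and a pyridylmethylidene group. C1-H5 forms while Co5-H5 and Co5-C1 turn into an agostic contact. In the end structure C4 stays bonded to Co5, and C1 has become a methyl group. OrbMol v2 (a neural network potential) provided both energies and geometries; OrbMol v2 aims to copy ωB97M-V/def2-TZVPD, and a small network taught at this level on like steps corrected energies and geometries alike. All three points were calculated with paired spins, as a singlet. No other reactive group of the molecule was tried.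

The forecaster was given the structures, the type of step, the method and a remark on the start, but no number. The forecaster read the start as a saturated centre whose strongly donating phosphine enriched the metal, while the carbon monoxides kept it electron-poor enough for the hydrogen to migrate easily. It reasoned that the alkene, lying out of line with Co5-H5, had to turn first, and that part of the barrier therefore paid for lost back-donation on top of the hydrogen transfer. It judged that the hydrogen itself moved at little intrinsic cost, but that keeping the substituted C4 on the metal pressed that carbon and its bulky aminomethyl group against the phosphine and carbonyls, with P6 beside H5 adding pressure during the turn. The forecaster therefore placed the barrier above that of a simple aligned alkene. It saw the end as an electron-short alkyl whose new C1-H5 bond could stay near the metal as an agostic contact, or whose gap a carbonyl or ring heteroatom could weakly fill, and it expected this to recover much of the lost hold on the alkene, leaving the step slightly uphill. It pictured the saddle point as resembling that agostic structure while remaining somewhat hydride-like, with Co5-H5 stretched only modestly and C1-H5 still long.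

Now the calculation, and your question first. Gas-phase electronic energy is meant, counted from the starting minimum. Your answer is a barrier that comes to 14.5 kcal/mol. One initial conformer lies behind the barrier. One arrangement of the ligands was computed. The step ends 2.2 kcal/mol above its start, which leaves a return barrier of 12.3 kcal/mol. Zero-point energy is left out of the electronic energies, while a hydrogen moves in this step.

Turn next to the moving hydrogen. Co5-H5 comes to 1.48 Å in the transition state, against 1.47 Å at the start and 1.78 Å at the end. C1-H5 passes from 1.63 Å in the transition structure to 1.15 Å at the end. The alkene carbons come after that. Co5-C1 is 2.03 Å at the start, 2.05 Å at the saddle and 2.23 Å at the end. C4-C1 comes to 1.43 Å in the transition structure, against 1.40 Å at the start and 1.51 Å at the end, and Co5-C4 is 2.01 Å at the transition state and 1.96 Å at the end. Among the other ligands, look at C2. Co5-C2 is 1.82 Å at the start, 1.80 Å at the saddle and 1.79 Å at the end. Two angles describe the saddle point. The angle C4-Co5-H5 measures 81° at the saddle, and the angle Co5-H5-C1 measures 83° at the saddle. The positions of the ligands complete the picture. At the start the alkene lies across the line from Co5 to H5, and at the saddle point it is still partly turned. At the start P6 stands beside H5 on Co5, and at the end it still stands beside H5. At the end H5 and C1 are held by Co5 in an agostic contact, which the drawing omits.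

Now set the forecast beside these results. For the barrier the guess stood at 14.0 kcal/mol, 0.5 kcal/mol too low. The guess for end minus start, 3.0 kcal/mol, came out 0.8 kcal/mol too high. The forecast of 1.52 Å for Co5-H5 at the saddle point came out 0.04 Å too long. On C1-H5 in the transition structure the forecaster said 1.68 Å, which is 0.05 Å too long. The calculation did not choose which carbon ends on cobalt; the drawing set it.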